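Take the reaction as drawn, `CC(=O)[N-:4][N+:6](C)=[CH2:5].CNC(=O)[CH:2]=[CH2:8]>>CNC(=O)[C@@H:2]1[CH2:5][N:6](C)[N:4](C(C)=O)[CH2:8]1`, and name the bonds that have to be made: C5-C2 and N4-C8. As drawn, from left to right, this step is a 1,3-dipolar cycloaddition of an azomethine imine to an alkene. What do you see in `[CH2:5]=[N+:6](C)[N-:4]C(C)=O`? You see a chain of three atoms, N4, N6 and C5. N4 carries the formal negative charge and an acetyl group. N6, the middle atom, carries the formal positive charge and a methyl group, and it is double-bonded to C5, a methylene end. And what do you see in `[CH2:8]=[CH:2]C(=O)NC`? Its double bond runs between C2 and C8: C8 is a methylene end, and C2 bears one hydrogen and the methylcarbamoyl group. What becomes of the two double bonds? C5-N6 drops to a single bond. C2-C8 drops to a single bond. The product, `CNC(=O)[C@@H:2]1[CH2:5][N:6](C)[N:4](C(C)=O)[CH2:8]1`, has a new five-membered ring of three carbons and two nitrogens, closed by C5-C2 and N4-C8. Both formal charges are gone, and C2, which now bears the methylcarbamoyl group, one hydrogen, C5 and C8, is a stereocentre. The transition state of this step has the exo shape, and in it the carbonyl of the methylcarbamoyl group is s-trans to the C2-C8 double bond. Measured from the separated molecules, the two barriers share one level, B3LYP-D3(BJ)/def2-SVP, which also gave geometries and harmonic frequencies; each gas counts as ideal, 1 atm, 298.15 K; in this class two molecules meet at the saddle point. Three terms lead from the electronic barrier to the free energy of activation: zero-point energy, thermal enthalpy, and minus the temperature times the entropy, each as a change. This step's barrier: 3.1 kcal/mol in electronic energy, 17.7 kcal/mol in free energy; the correction is +14.6 kcal/mol. Two molecules become one unit at the saddle point, so free motion turns into vibration: the entropy term alone comes to +13.6 kcal/mol. 101 steps of the class are counted: their median correction is +14.6 kcal/mol, and four of five run from +13.8 kcal/mol to +15.4 kcal/mol; this step's correction lies inside that range. With only the electronic barrier of a further step in hand: add 14.6 kcal/mol, keep 0.8 kcal/mol as margin; at least four of five counted steps lay inside. 3.1 kcal/mol plus 14.6 kcal/mol makes 17.7 kcal/mol; computed: 17.7 kcal/mol; the gap, 0.0 kcal/mol, lies inside the margin.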